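Which bonds change in the step `C1[C@@]2(NC(N(C[CH:2]=[CH2:3])c3c(c(c(F)c[c:9]3)F)F)=O)[C@@H]3C[C@@](C2)(C)[C@@]1(C)C3>>C1N(c2c(c(F)c(F)c[c:9]2[CH2:3][CH:2]1)F)C(=O)N[C@]12C[C@@]3([C@](C)(C1)C[C@H]2C3)C`, how long are they at the saddle point, and how high is its barrier?

One bond has to form, C3-C9, and none breaks; C3-C2, drawn double in the reactant, drops to a single bond. As drawn, the step is an attack of an aryl radical on an allyl group that makes a six-membered ring. In the reactant C9 is the ring carbon with the open valence, and C3 is the terminal methylene of the allyl group. In the product the open valence sits on C2.

Which groups stand near these atoms? C9 bears no fluorine. Its ring neighbours are a carbon bearing hydrogen and the carbon bearing the nitrogen. That nitrogen also carries the allyl group, whose C2 is joined to the methylene on nitrogen. The three fluorine atoms stand on the far side of the aryl ring. The nitrogen's carbonyl group links it to a second nitrogen, which bears a polycyclic cage with two methyl groups.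

How far apart are C3 and C9 in the transition state, and how long is C3-C2 there? The optimised saddle point shows C3-C9 at 2.34 Å at the transition state and C3-C2 at 1.35 Å at the saddle. The two outer structures give the comparison for the double bond, C3-C2 at 1.32 Å in the path's first minimum and C3-C2 at 1.49 Å at the path's end. The forming bond compares with C3-C9 at 1.51 Å at the product end of the path.

Now the energies: gas-phase free energy (1 atm, 298 K, low modes treated after Grimme) is meant, counted from the starting minimum. Geometries and energies rest on the neural network potential OrbMol v2. How high is the climb to this saddle point? The step has a 3.8 kcal/mol barrier. And where does the step finish? The calculation assigns it a -38.5 kcal/mol reaction energy, between the minima at either end. One initial conformer underlies the barrier. The potential approximates ωB97M-V in def2-TZVPD.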